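How high is the barrier of the step `FC(F)[C:8]1=[CH:9][C@@H:3]([B:7]2OCCO2)[CH:2]=[CH:1]1>>FC(F)[C:8]1=[CH:1][C@H:2]([B:7]2OCCO2)[CH:3]=[CH:9]1`, and how far does that number differ from one level of theory to the next?

On the left, C3 carries the boron atom B7 and a hydrogen, and its ring neighbours are C2 and C9, each bearing a hydrogen. B7 is also bound to two oxygen atoms joined by a two-carbon bridge. The difluoromethyl group stands on C8, which is bonded to C9 and C1. C2 is double-bonded to C1, and C8 to C9. From left to right, B7-C2 forms and B7-C3 breaks. In the drawing, C3-C9 and C1-C8 each rise to a double bond, while C2-C1 and C8-C9 each drop to a single bond. As drawn, from left to right, this step is a [1,5]-sigmatropic shift of a boryl group around a cyclopentadiene ring. The two sides of this step are mirror images of one molecule, which a drawing without stereo marks does not show: the step is degenerate.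

The saddle point and the minima on both sides were optimised at B3LYP-D3(BJ)/def2-SVP, and every other level here is a single point on those geometries. How high is the saddle point at the level of the optimisation, what do the single points give, and how large is each shift between them?

To begin with the energies, unless something else is named, an energy here is an electronic energy at B3LYP-D3(BJ)/def2-SVP in the gas phase and a barrier is counted from the reactant at its lowest located minimum. The optimisation places the saddle point at a 13.5 kcal/mol barrier at B3LYP-D3(BJ)/def2-SVP in the gas phase, in electronic energy, above the reactant at its lowest located minimum.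

The single points open with a 14.1 kcal/mol barrier at B3LYP/def2-SVP//B3LYP-D3(BJ)/def2-SVP in the gas phase, in electronic energy, above the reactant at its lowest located minimum. Next comes a 15.1 kcal/mol barrier at B3LYP-D3(BJ)/def2-TZVP//B3LYP-D3(BJ)/def2-SVP in the gas phase, in electronic energy, above the reactant at its lowest located minimum. A different functional on that basis set brings an 11.5 kcal/mol barrier at PBE0-D3(BJ)/def2-TZVP//B3LYP-D3(BJ)/def2-SVP in the gas phase, in electronic energy, above the reactant at its lowest located minimum. The same basis set also carries a 14.1 kcal/mol barrier at ωB97X-D/def2-TZVP//B3LYP-D3(BJ)/def2-SVP in the gas phase, in electronic energy, above the reactant at its lowest located minimum. The last single point has an 11.9 kcal/mol barrier at M06-2X/6-31G(d)//B3LYP-D3(BJ)/def2-SVP in the gas phase, in electronic energy, above the reactant at its lowest located minimum.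

What lies between the two ends of the step? The optimised minima have a reaction energy of -0.2 kcal/mol at B3LYP-D3(BJ)/def2-SVP in the gas phase, in electronic energy, between the reactant and the product, each at its lowest located minimum. In the same order as before, the single points start with a reaction energy of -0.2 kcal/mol at B3LYP/def2-SVP//B3LYP-D3(BJ)/def2-SVP in the gas phase, in electronic energy, between the reactant and the product, each at its lowest located minimum. Next comes a reaction energy of -0.8 kcal/mol at B3LYP-D3(BJ)/def2-TZVP//B3LYP-D3(BJ)/def2-SVP in the gas phase, in electronic energy, between the reactant and the product, each at its lowest located minimum. The calculation continues with a reaction energy of -0.6 kcal/mol at PBE0-D3(BJ)/def2-TZVP//B3LYP-D3(BJ)/def2-SVP in the gas phase, in electronic energy, between the reactant and the product, each at its lowest located minimum. After it stands a reaction energy of -0.7 kcal/mol at ωB97X-D/def2-TZVP//B3LYP-D3(BJ)/def2-SVP in the gas phase, in electronic energy, between the reactant and the product, each at its lowest located minimum. The series closes with a reaction energy of 0.1 kcal/mol at M06-2X/6-31G(d)//B3LYP-D3(BJ)/def2-SVP in the gas phase, in electronic energy, between the reactant and the product, each at its lowest located minimum.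

Now the shifts of the barrier, level by level. To start, from B3LYP-D3(BJ)/def2-SVP to B3LYP/def2-SVP//B3LYP-D3(BJ)/def2-SVP the barrier, counted from the reactant at its lowest located minimum, moves by 0.6 kcal/mol: the two values count as about the same; both barriers are in electronic energy in the gas phase. Next, from B3LYP-D3(BJ)/def2-SVP to B3LYP-D3(BJ)/def2-TZVP//B3LYP-D3(BJ)/def2-SVP the barrier, counted from the reactant at its lowest located minimum, rises by 1.6 kcal/mol; both barriers are in electronic energy in the gas phase. For the following single point, from B3LYP-D3(BJ)/def2-SVP to PBE0-D3(BJ)/def2-TZVP//B3LYP-D3(BJ)/def2-SVP the barrier, counted from the reactant at its lowest located minimum, falls by 2.0 kcal/mol; both barriers are in electronic energy in the gas phase. Then, from B3LYP-D3(BJ)/def2-SVP to ωB97X-D/def2-TZVP//B3LYP-D3(BJ)/def2-SVP the barrier, counted from the reactant at its lowest located minimum, moves by 0.6 kcal/mol: the two values count as about the same; both barriers are in electronic energy in the gas phase. Finally, from B3LYP-D3(BJ)/def2-SVP to M06-2X/6-31G(d)//B3LYP-D3(BJ)/def2-SVP the barrier, counted from the reactant at its lowest located minimum, falls by 1.6 kcal/mol; both barriers are in electronic energy in the gas phase.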